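The reactant `O=[C:8]1NC[CH2:4][NH:9]1` is a saturated ring of five atoms. Its carbonyl carbon C8 carries the exocyclic oxygen and is flanked by two ring nitrogens, each bearing one hydrogen. N9 is one of these nitrogens, bonded to C8 on one side and to the methylene carbon C4 on the other. C4 in turn is joined to a second methylene group, which leads to the other nitrogen. With labels on the reacting atoms the step is written `O=[C:8]1NC[CH2:4][NH:9]1>>O=[C:8]1NC[CH-:4][NH2+:9]1`. H4 moves from C4 to the neighbouring N9. The bond C4-H4 breaks, and the bond N9-H4 forms. As drawn, the product `O=[C:8]1NC[CH-:4][NH2+:9]1` has a negative formal charge on C4 and a positive one on N9, while the ring skeleton stays as it was. C4, H4 and N9 make up the ring of three atoms in the transition state.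

The forecaster reasoned that a hydrogen bridging two directly bonded atoms would have poor orbital overlap, and it expected a costly passage for that reason. It argued that the carbanion growing on C4 would find no conjugating group beside it. The forecaster thought that the lone pair of N9 would be shared with the carbonyl group at C8, so that N9 should accept a proton poorly. It reasoned that the gas phase would do nothing for the separating charges. The forecaster concluded that the product would lie high in energy, and it expected the transition state to sit late for that reason. It pictured H4 as having to stretch away from C4 before bonding to N9 could develop, so C4-H4 was expected to change before N9-H4. The forecaster thought that no intermediate would appear, so the path was expected to run in one stage.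

Two conventions are needed to follow the path. On energies, unless something else is named, an energy here is an electronic energy at B3LYP-D3(BJ)/def2-SVP in the gas phase, and a barrier is counted from the minimum at the reactant end of the path. On the bonds, by bond order is meant the Wiberg bond order in the IAO basis, by charge the IAO charge.

What matters at each point is where H4 stands between its two partners. For a point near the reactant end of the stretch, the calculation gives the position of H4 and the energy: 11% into the stretch of the path in which the bonds change, the electronic energy at B3LYP-D3(BJ)/def2-SVP in the gas phase stands at 55.0 kcal/mol above the minimum at the reactant end of the path; N9-H4 is 1.48 Å long (bond order 0.08), C4-H4 is 1.15 Å long (0.85). Where does the saddle point lie? In the calculation, the transition state comes at 66% of the stretch of the path in which the bonds change. On that position, the blind forecast that the transition state would be late holds: judged by how far the bond changes have come, the transition state is late. For a further point of the path, where H4 is again the atom to look at, the calculation gives the position of H4 and the energy: 71% into the stretch of the path in which the bonds change, the electronic energy at B3LYP-D3(BJ)/def2-SVP in the gas phase stands at 89.0 kcal/mol above the minimum at the reactant end of the path; N9-H4 is 1.09 Å long (bond order 0.64), C4-H4 is 1.53 Å long (0.23).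

How do the two bonds to H4 share the stretch? According to the calculation, C4-H4 is half changed at 49% of the stretch of the path in which the bonds change, and N9-H4 is half changed at 52% of that stretch. On the sequence, the blind forecast that C4-H4 would change before N9-H4 along the path stays open: the calculation does not settle it. On the shape of the path, the forecast that the path would run in one stage holds: along the path the bonds change in one stage.

How high is the saddle point? The calculation gives a barrier of 89.2 kcal/mol in electronic energy above the minimum at the reactant end of the path at B3LYP-D3(BJ)/def2-SVP in the gas phase. On the same geometries the second level gives a barrier of 88.3 kcal/mol in electronic energy above the minimum at the reactant end of the path at ωB97M-V/def2-TZVP//B3LYP-D3(BJ)/def2-SVP in the gas phase. On the height, the blind forecast of 70.0 kcal/mol for the barrier in electronic energy above the minimum at the reactant end of the path at B3LYP-D3(BJ)/def2-SVP in the gas phase came out 19.2 kcal/mol too low.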